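Which groups sit on the reacting atoms of `[N-:5]=[N+:2]=[O:8].COc1cccc([C:9]#[C:1]C)c1>>COc1cccc(-[c:9]2[n:5][n:2][o:8][c:1]2C)c1`? In the alkyne `C[C:1]#[C:9]c1cccc(OC)c1`, C1 carries a methyl group and C9 carries a benzene ring, and that ring has a methoxy group in the meta position. In nitrous oxide `[N-:5]=[N+:2]=[O:8]`, the chain runs N5, N2, O8: the central N2 has the formal positive charge, the end atom N5 has the formal negative charge, and O8 is the other end.

The step drawn here, read from left to right, is a 1,3-dipolar cycloaddition of nitrous oxide to an alkyne.

Which bonds change, and between which atoms? Two bonds form: O8 bonds to C1, the carbon with the methyl group, and N5 bonds to C9, the carbon with the benzene ring. C1-C9 is drawn as a triple bond in the alkyne, and O8-N2 and N2-N5 are drawn as double bonds in nitrous oxide.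

What is new in the product `COc1cccc(-[c:9]2[n:5][n:2][o:8][c:1]2C)c1`? It has a five-membered ring of two carbons, two nitrogens and one oxygen, closed by O8-C1 and N5-C9. C1 now bears oxygen and the methyl group, and C9 bears nitrogen and the aryl group.

Both barriers are electronic energies in the gas phase, counted from the separated molecules, on geometries from B3LYP-D3(BJ)/def2-SVP.

This step's barrier is 29.7 kcal/mol at B3LYP/def2-SVP and 24.4 kcal/mol at B3LYP-D3(BJ)/def2-SVP: it moves by -5.3 kcal/mol.

In its class the 119 steps computed alike have a median move of -4.4 kcal/mol; between -5.2 kcal/mol and -3.9 kcal/mol fall eight of ten moves: this step lies under the lower end of that span.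

For a next step of this class computed alike, add the class's median to its barrier at B3LYP/def2-SVP and allow 0.8 kcal/mol either way for the barrier at B3LYP-D3(BJ)/def2-SVP: in the class itself that held for eight of ten or more of the steps.

The bare distance between this step's two barriers is 5.3 kcal/mol; the class's median added gives a sum of 25.3 kcal/mol, 0.9 kcal/mol away: outside the allowance.

This step is itself among the 119 steps counted.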